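At the sight of `n1([C@H]2[C@@H]([C@@H]([C@@H](CO)O2)O)O)cnc2c1[c:8]([nH:4]c(NCCCc1ccccc1)nc2=O)=[O:7].[OH2:9]>>n1cn([C@H]2[C@@H]([C@H](O)[C@H](O2)CO)O)c2c1c(=O)nc([n:4][c:8]2[OH:7])NCCCc1ccccc1.[OH2:9]`, the forecaster thought of one water molecule working at both ends: N4 would give H4 to O9 while the same water would hand H9 to O7. The drawing shows a proton shift from a nitrogen to the oxygen of the carbonyl group beside it, with water carrying the proton. The ring that holds N4 and C8 has seven atoms and is fused to a five-membered ring, whose nitrogen bears the sugar ring. Outside the seven-membered ring, an amino side chain ends in a phenyl group behind three methylene groups. In the reactants H4 sits on N4, and C8 bears O7 as a carbonyl group. In the products O7 bears the former H9. Two bonds form, O7-H9 and H4-O9, and two break, N4-H4 and H9-O9.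

The forecaster reasoned that the water bridge would allow nearly linear proton transfers. It assumed that all the hydrogen transfers would be concerted. The forecaster argued that the product would lie uphill of the reactants, and that the barrier should keep a share of that climb. Loss of zero-point energy in the stretching modes of the moving protons should lower the free barrier. The forecaster assumed only a small cost in entropy. For the geometry, the forecaster expected a late transition state because the product would lie uphill. The forecaster judged the ring nitrogen acidic and the forming imine-type nitrogen reasonably basic. It expected H4 to sit slightly past the centre, on the side of the water.

The neural network potential OrbMol v2 yielded energies and structures. The potential imitates ωB97M-V with def2-TZVPD. The electronic energies were corrected by a small network taught on related steps at the potential's target DFT level. The measure is gas-phase free energy (1 atm, 298 K, low modes treated after Grimme), from the complex of both partners. For the height of the step, the calculation shows a 21.3 kcal/mol barrier. The blind forecast of 17.0 kcal/mol for the barrier ended up 4.3 kcal/mol too low. Beside it stands a reaction energy that comes to 13.3 kcal/mol from one end of the path to the other, the products staying together as one complex. The start is one located arrangement of the partners, in one conformer, which need not be the lowest.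

The geometry comes next. Bond orders are of Wiberg's kind, computed with GFN2-xTB. Around the proton H9, the water side has H9-O9 at 0.98 Å at the reactant end of the path and H9-O9 measuring 1.14 Å in the transition state. On the carbonyl side, the optimised structures have an O7-H9 length of 1.31 Å at the saddle point and O7-H9 measuring 1.00 Å in the path's last minimum. The two bonds to H9 show an O7-H9 bond order of 0.32 at the saddle and an H9-O9 bond order of 0.51. The two bonds to H4 show an N4-H4 bond order of 0.25 and an H4-O9 bond order of 0.61. Within the ring and its carbonyl group, the saddle point has an N4-C8 bond order of 1.42 and a C8-O7 bond order of 1.34.

The nitrogen side of H4 has N4-H4 at 1.02 Å at the path's reactant end and N4-H4 measuring 1.44 Å at the transition state. The guess of 1.28 Å for N4-H4 ended up 0.16 Å too short. The water side of H4 has an H4-O9 distance of 1.10 Å at the saddle point and H4-O9 measuring 0.98 Å at the product end of the path. The blind forecast of 1.22 Å for H4-O9 at the saddle point ended up 0.12 Å too long. The drawing leaves out a hydrogen bond from a hydroxyl hydrogen of the substrate to O7, present at the start and at the transition state. Not drawn is a hydrogen bond at the start, from H9 to a hydroxyl oxygen of the substrate. The correction enters the electronic energy only, and the thermal terms are the potential's own.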